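I start with what the two paths share. Both begin from the same pair of molecules, `[CH:6]#[N+:2][NH-:4]` and `N#CC[C:5]1=[CH:7]CCCC1`. One molecule is a chain of three heavy atoms: C6 is triple-bonded to N2, and N2 is joined to N4. The other is a six-membered ring. C5 and C7 are the two ends of its double bond. The cyanomethyl group stands on C5, and C7 carries a hydrogen.

The chain has two ends and the double bond has two ends. That gives two ways to join them, and I write both down. On the cyanomethyl-bearing carbon at carbon path, C6-C5 forms and N4-C7 forms, giving `N#CC[C@:5]12[CH:6]=[N:2][NH:4][C@H:7]1CCCC2`. On the cyanomethyl-bearing carbon at nitrogen path, C6-C7 forms and N4-C5 forms, giving `N#CC[C@@:5]12CCCC[C@@H:7]1[CH:6]=[N:2][NH:4]2`. In each product C5-C7 drops to a single bond, C6-N2 drops to a double bond, and a five-membered ring closes onto the six-membered ring.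

Two questions are open. How far have the new bonds come at each transition state? How high is each barrier?

I go to the transition states. On each path the reacting atoms form a ring of five atoms. To follow the new bonds I fix my terms: bond orders are Wiberg bond orders in the IAO basis and charges are IAO charges, at B3LYP-D3(BJ)/def2-SVP.

I take the cyanomethyl-bearing carbon at carbon path now. Here C6-C5 has covered 30% of the way to its product bond order at the transition state of the cyanomethyl-bearing carbon at carbon path, and N4-C7 has covered 26% of the way to its product bond order.

Now its rival. Here C6-C7 has covered 29% of the way to its product bond order at the transition state of the cyanomethyl-bearing carbon at nitrogen path, and N4-C5 has covered 21% of the way to its product bond order.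

Next I need heights, and I settle how to read them: unless the sentence names something else, read every energy as electronic energy at ωB97M-V/def2-TZVP on geometries from B3LYP-D3(BJ)/def2-SVP in the gas phase and every barrier as measured from the separated molecules. Setting the two paths side by side, the barrier in electronic energy above the separated molecules at ωB97M-V/def2-TZVP//B3LYP-D3(BJ)/def2-SVP in the gas phase on the cyanomethyl-bearing carbon at nitrogen path, 10.1 kcal/mol, and that on the cyanomethyl-bearing carbon at carbon path, 9.9 kcal/mol, are about the same. I want the gap as a number of its own. The barrier in electronic energy above the separated molecules at ωB97M-V/def2-TZVP//B3LYP-D3(BJ)/def2-SVP in the gas phase of the cyanomethyl-bearing carbon at carbon path and that of the cyanomethyl-bearing carbon at nitrogen path lie 0.2 kcal/mol apart, which counts as about the same. Can I name one path from these barriers? The cyanomethyl-bearing carbon at carbon path and the cyanomethyl-bearing carbon at nitrogen path lie too close to name a winner.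

The products come next: the reaction energy in electronic energy between the separate, relaxed molecules of the two sides at ωB97M-V/def2-TZVP//B3LYP-D3(BJ)/def2-SVP in the gas phase on the cyanomethyl-bearing carbon at nitrogen path, -68.2 kcal/mol, and that on the cyanomethyl-bearing carbon at carbon path, -67.4 kcal/mol, are about the same.

How do the two transition states differ? I look at the reacting atoms one at a time. I begin with C6: the charge on C6 at the transition state of the cyanomethyl-bearing carbon at nitrogen path, -0.13 e, is more positive than that at the transition state of the cyanomethyl-bearing carbon at carbon path, -0.16 e. Then N4: the charge on N4 at the transition state of the cyanomethyl-bearing carbon at nitrogen path, -0.39 e, is more negative than that at the transition state of the cyanomethyl-bearing carbon at carbon path, -0.35 e. At C5, the ring carbon with the cyanomethyl group, the calculation has C5 with a charge of 0.03 e at the transition state of the cyanomethyl-bearing carbon at nitrogen path, beside C5 with a charge of 0.00 e at the transition state of the cyanomethyl-bearing carbon at carbon path.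

Where does each saddle point stand along its path? The transition state is early in both paths. I return to the two new bonds of the cyanomethyl-bearing carbon at carbon path and set them against each other. At the transition state of the cyanomethyl-bearing carbon at carbon path, C6-C5 and N4-C7 are about equally far along.

Last, I read the barriers again, this time at the level of the geometries: the barrier in electronic energy above the separated molecules at B3LYP-D3(BJ)/def2-SVP in the gas phase on the cyanomethyl-bearing carbon at nitrogen path, 6.3 kcal/mol, and that on the cyanomethyl-bearing carbon at carbon path, 5.8 kcal/mol, are about the same.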